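Start at the reactant end of the path, before any bond has started to change. The reaction as drawn is `O=Cc1ccc([C:2]#[N+:5][S-:6])cc1.Br[C:7]#[CH:4]>>O=Cc1ccc(-[c:2]2[n:5][s:6][cH:4][c:7]2Br)cc1`. As drawn, from left to right, this step is a 1,3-dipolar cycloaddition of a nitrile sulfide to an alkyne.

The nitrile sulfide is `O=Cc1ccc([C:2]#[N+:5][S-:6])cc1`. Its chain of three reacting atoms runs from C2 through N5 to S6. C2 and N5 are joined by a triple bond, N5 carries the formal positive charge, and S6, at the end of the chain, carries the formal negative charge. C2 bears a benzene ring, and that ring carries an aldehyde group para to C2. The aldehyde group holds none of the labelled atoms, and none of its bonds stands among those that change.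

The alkyne is `Br[C:7]#[CH:4]`. Its two carbons, C7 and C4, are joined by a triple bond. C7 bears a bromine atom and C4 bears a hydrogen atom, and these are the only substituents on the alkyne.

Two bonds form, each between one end of the chain and one end of the alkyne. C2-C7 forms and joins the carbon bearing the benzene ring to the carbon bearing bromine. S6-C4 forms and joins the sulfur atom to the carbon bearing hydrogen. No bond is lost outright as drawn: every pair of atoms joined on the left of the arrow stays joined on the right.

The product is `O=Cc1ccc(-[c:2]2[n:5][s:6][cH:4][c:7]2Br)cc1`. This molecule is an isothiazole, drawn with a five-membered ring. Read round from C2, its ring passes through N5, S6, C4 and C7 and returns to C2. C2-N5, a triple bond in the nitrile sulfide, is drawn as a ring bond in the product, and C7-C4, a triple bond in the alkyne, is drawn as a ring bond too. The product carries no formal charge on N5 or S6. In it, the bromine on C7 stands next to the benzene ring on C2, and the hydrogen on C4 stands next to S6. The aldehyde group is drawn unchanged at the para position of the benzene ring.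

Counted from the complex of the two partners, the energies are electronic, at B3LYP-D3(BJ)/def2-SVP in the gas phase; how far a bond has come is measured by the share made of its change in Wiberg bond order from end to end of the path. The barrier comes to 14.9 kcal/mol, the reaction energy to -76.5 kcal/mol. The saddle point in numbers: C2-C7 2.39 Å (bond order 0.20) and S6-C4 2.67 Å (bond order 0.25). On the mean the two forming bonds have come 19% of their way at the saddle point; the 205 steps of its class computed alike show a median of 18%, eight of ten between 16% and 20%: this step lies at the upper edge of that span, within a point of its end. Up to a reaction energy of -75.4 kcal/mol, their median, these steps make up the more downhill half, with saddle points at a median of 17%; the other half at 19%: in this class the bonds have come less far at the saddle points of the more downhill steps; this step is of the more downhill half. Its class beside two others computed alike, in the order of their median reaction energies; each gives that median and the median of how far the bonds have come at the saddle points: this step's own class, 205 steps: -75.4 kcal/mol, 18%; 54 steps of the kind a ring closure of an alpha-diazoimine to a 1,2,3-triazole: -22.4 kcal/mol, 20%; 42 steps of the kind a Chugaev elimination: +2.6 kcal/mol, 45%. Within 2 points of the median of this step's class: there lie eight of ten or more of its steps, and so much a next step of the class has to allow for; less far the more downhill that next step is. With the geometries unchanged, a better level, ωB97M-V/def2-TZVP, gives this step a reaction energy of -85.5 kcal/mol. At ωB97M-V/def2-TZVP the median reaction energy for this step's class would be about -83 kcal/mol in place of -75.4 kcal/mol.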